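One bond has to be made and one has to be broken in `N[c:1]1[cH:6][n:4][cH:8][n:5]1N>>N/[C:1]([C@@H:6]1[N:4]=[CH:8]1)=[N:5]\N`. C8-C6 forms. N5-C8 breaks. By its class are meant the steps of two public data sets, computed anew, that share its pattern of bonds formed, broken and changed in order between the same elements.

The starting molecule `N[c:1]1[cH:6][n:4][cH:8][n:5]1N` is an imidazole carrying two amino groups. Its five-membered ring runs C1, C6, N4, C8, N5 and back to C1, with three carbons and two nitrogens. C1 and N5 are neighbours in that ring, and each holds one amino group, one on carbon and the other on nitrogen. C6 and C8 each carry one hydrogen. N4 carries nothing beyond its two ring neighbours. C8 stands between the two ring nitrogens, and C6 stands between C1 and N4. All five ring atoms take part in the change, while the two amino groups stay on the atoms that hold them.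

C8 and C6 share no bond in the starting ring, and N4 lies between them. N5-C8 is lost, which opens the five-membered ring at that point. The new C8-C6 bond spans N4, so a three-membered ring of C6, N4 and C8 closes. C1-C6 drops to a single bond, and N5-C1 rises to a double bond.

The product `N/[N:5]=[C:1](\N)[C@H:6]1[CH:8]=[N:4]1` is an azirine, with C8-N4 drawn as a double bond in the new ring. C8 keeps its hydrogen. C6 is drawn as a stereocentre and holds its hydrogen and an open chain through C1, which bears its amino group, and the chain ends in the amino group on N5.

On geometries from B3LYP-D3(BJ)/def2-SVP throughout: electronic energies in the gas phase, with barriers from the minimum at the reactant end of the path. This step's barrier reads 90.8 kcal/mol at M06-2X/def2-TZVP and 89.9 kcal/mol at ωB97M-V/def2-TZVP, a move by -0.9 kcal/mol. Over 52 steps of the class, computed alike, that change has a median of -1.0 kcal/mol; its middle eight tenths run from -1.5 kcal/mol to -0.6 kcal/mol: this step lies inside that span. What to allow for on a next step of this class computed alike: 0.5 kcal/mol around the barrier at M06-2X/def2-TZVP with the class's median added, as in eight of ten or more of these steps. This step's own sum, 89.8 kcal/mol, misses its barrier at ωB97M-V/def2-TZVP by 0.1 kcal/mol: within the allowance; without the median added the miss is 0.9 kcal/mol; this step is itself among the 52 steps counted.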